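Vinyl member: `C=C[N:6]=[N+:3]=[N-:2].Fc1cccc([C:1]#[CH:8])c1>>C=C[n:6]1[n:3][n:2][cH:8][c:1]1-c1cccc(F)c1`. Methyl member: `C[N:6]=[N+:3]=[N-:2].Fc1cccc([C:1]#[CH:8])c1>>C[n:6]1[n:3][n:2][cH:8][c:1]1-c1cccc(F)c1`. The two reactions shown share their class: either one, taken from left to right as drawn, is a 1,3-dipolar cycloaddition of an azide to an alkyne.

What stays the same in the vinyl member and the methyl member is the alkyne partner: a fluorophenyl ring on C1 of a carbon-carbon triple bond whose other end, C8, carries a hydrogen. The left-hand side of each reaction is two separate molecules, that alkyne and an azide, a chain of three nitrogens N6, N3 and N2 with the formal plus charge on N3 and the formal minus charge on N2. The right-hand side is one molecule with no formal charges, and it holds a five-membered ring running N6, N3, N2, C8, C1 and back to N6. Two bonds stand on the right-hand side that the left-hand side lacks: N6-C1 forms and N2-C8 forms. No bond is gone outright; C1-C8 drops to a double bond. The one group changed is the group on N6: vinyl in the vinyl member, methyl in the methyl member. On the left-hand side it sits on the azide's end nitrogen N6, an atom whose bonds change. On the right-hand side it sits on that same atom, now a ring nitrogen, next to C1, which bears the fluorophenyl ring.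

Two reaction energies within 1.0 kcal/mol of each other are too close to call; otherwise the more negative one is named as the lower; the four reaction energies are electronic energies, computed at B3LYP-D3(BJ)/def2-SVP; in the solvent model no structure is relaxed again: reactants and products stand as optimised in the gas phase; a reaction energy is, for both members, the difference between the separate, relaxed molecules of the two sides, left-hand side subtracted from right-hand side. In the gas phase, -70.2 kcal/mol is computed as the reaction energy of the vinyl member, -74.2 kcal/mol as that of the methyl member, so that the methyl member lies 4.0 kcal/mol lower. The vinyl member's reaction energy in a conductor-like polarizable continuum model of toluene amounts to -71.0 kcal/mol, the methyl member's to -75.2 kcal/mol; the methyl member's reaction energy is the lower of the two, by 4.2 kcal/mol. The difference, the methyl member's reaction energy less the vinyl member's, is itself a reaction energy: that of a formal exchange, the methyl member's reaction run forwards and the vinyl member's run backwards. From the gas phase to the conductor-like model of toluene, -0.8 kcal/mol is the shift of the vinyl member's reaction energy and -1.0 kcal/mol that of the methyl member's; the difference between the two changes by 0.2 kcal/mol, from -4.0 kcal/mol to -4.2 kcal/mol. Within the class (420 counted pairs from 327 reactions), a reaction energy shifts by 0.6 kcal/mol in the median, a difference by 0.2 kcal/mol (sizes only); eight in ten differences change by 0.6 kcal/mol at most; of 264 pairs with a lower member in the gas phase, that member is still the lower in the conductor-like model of toluene in 237, the other one in none, and the call is too close in 27; that count includes this pair. On a further pair from this class, no correction is applied: the difference in the gas phase is taken over in the conductor-like model of toluene, and eight times out of ten that misses by 0.6 kcal/mol or less; in 237 of the 264 ranked pairs the lower member stays the same; one reaction energy alone shifts by 0.6 kcal/mol in the median, at least double the 0.2 kcal/mol of a difference; the accuracy of the continuum model is not what these counts test. This pair: a change of 0.2 kcal/mol in the difference, within the 0.6 kcal/mol that covers eight pairs in ten; and the methyl member keeps the lower reaction energy from the gas phase to the conductor-like model of toluene.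

How often such an estimate holds was counted on some computed cases of the class; for further cases it may hold less often.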